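Two rival paths start from the same bicyclic ether, `N#C[C:6]1=[C:7](Cl)[C@H:8]2O[C@@H:9]1[CH:1]=[CH:5]2`, and they differ in which two-carbon bridge leaves. C8 and C9 are the bridgehead carbons, linked to each other through the ring oxygen. C6 and C7 form one bridge, with the cyano group on C6 and the chlorine on C7. C1 and C5 form the other bridge, which bears hydrogens alone. Each bridgehead is therefore tied to one carbon of each bridge, and each path must cut one such tie at both bridgeheads.

In one path, C8-C7 and C9-C6 break: `N#C[C:6]1=[C:7](Cl)[C@H:8]2O[C@@H:9]1[CH:1]=[CH:5]2>>N#C[C:6]#[C:7]Cl.o1[cH:8][cH:5][cH:1][cH:9]1`. The substituted bridge departs as the alkyne `N#CC#CCl`, with the cyano group and the chlorine still on it. C8, C5, C1, C9 and the oxygen stay behind as furan, `[cH:1]1[cH:5][cH:8]o[cH:9]1`. In that ring, C8-C5 and C1-C9 rise to double bonds, and C5-C1 drops to a single bond; in the departing bridge, C6-C7 rises to a triple bond.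

In the other path, C8-C5 and C9-C1 break: `N#C[C:6]1=[C:7](Cl)[C@H:8]2O[C@@H:9]1[CH:1]=[CH:5]2>>N#C[c:6]1[c:7](Cl)[cH:8]o[cH:9]1.[CH:5]#[CH:1]`. Now the bare bridge departs as acetylene, `C#C`, and the ring left behind is the substituted furan `N#C[c:6]1[cH:9]o[cH:8][c:7]1Cl`. In that ring, C8-C7 and C6-C9 rise to double bonds, and C7-C6 drops to a single bond; in the departing bridge, C1-C5 rises to a triple bond.

Three questions are open. How far has each pair of bonds stretched at its transition state? Do the two bonds of a pair move evenly? How high is each barrier, and do the two paths differ in height?

For the progress of the bonds, bond orders are Wiberg bond orders in the IAO basis, at B3LYP-D3(BJ)/def2-SVP. On the path that sheds the substituted bridge, the optimised structure has lengths of 1.92 Å for C8-C7 and 2.55 Å for C9-C6 at the transition state of the loss of more substituted bridge path. In terms of bond order, C8-C7 has made 47% of its change in bond order, and C9-C6 has made 77% of its change in bond order. The path that sheds acetylene has lengths of 2.21 Å for C8-C5 and 2.12 Å for C9-C1 at the transition state of the loss of less substituted bridge path. At that saddle point, C8-C5 has made 63% of its change in bond order, and C9-C1 has made 59% of its change in bond order.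

Now the energies. For these, the setting, unless another is named: electronic energy, ωB97M-V/def2-TZVP//B3LYP-D3(BJ)/def2-SVP, the gas phase; a barrier is measured from the reactant at its lowest located minimum. The barrier in electronic energy above the reactant at its lowest located minimum at ωB97M-V/def2-TZVP//B3LYP-D3(BJ)/def2-SVP in the gas phase on the loss of less substituted bridge path, 43.6 kcal/mol, and that on the loss of more substituted bridge path, 43.6 kcal/mol, are about the same. Set side by side, the barrier in electronic energy above the reactant at its lowest located minimum at ωB97M-V/def2-TZVP//B3LYP-D3(BJ)/def2-SVP in the gas phase of the loss of more substituted bridge path and that of the loss of less substituted bridge path lie 0.0 kcal/mol apart, which counts as about the same. The loss of less substituted bridge path and the loss of more substituted bridge path lie too close to name a winner.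

What, then, sets the two saddle points apart? Their place along the path comes next: the transition state is late in both paths. How evenly does each pair of bonds move? On the path that sheds the substituted bridge, C9-C6 is further along than C8-C7 at the transition state of the loss of more substituted bridge path. On the acetylene path, C8-C5 at the transition state of the loss of less substituted bridge path, 2.21 Å, is longer than C9-C1, 2.12 Å.

And what does each path come to once the two fragments have separated? The reaction energy in electronic energy between the separate, relaxed molecules of the two sides at ωB97M-V/def2-TZVP//B3LYP-D3(BJ)/def2-SVP in the gas phase on the loss of more substituted bridge path, 23.2 kcal/mol, is higher than that on the loss of less substituted bridge path, 19.8 kcal/mol.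

The geometries come from a second level, with barriers of their own: the barrier in electronic energy above the reactant at its lowest located minimum at B3LYP-D3(BJ)/def2-SVP in the gas phase on the loss of less substituted bridge path, 39.3 kcal/mol, is higher than that on the loss of more substituted bridge path, 33.9 kcal/mol.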